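`CC(C)(C)O[C:8]1=[C:7](F)[C:5](=[O:3])[C:2](=[O:4])[O:10]1`

As someone who makes rings like this one, I start with what hangs on them. The ring has five atoms: O10, C2, C5, C7 and C8. C8 carries the tert-butoxy group and C7 carries the fluorine. C5 and C2 are neighbouring carbonyl carbons, with O3 on C5 and O4 on C2. C2 stands between the ring oxygen O10 and C5. The step as drawn is `CC(C)(C)O[C:8]1=[C:7](F)[C:5](=[O:3])[C:2](=[O:4])[O:10]1>>CC(C)(C)O[C:8]([C:7](F)=[C:5]=[O:3])=[O:10].[C-:2]#[O+:4]`.

Two bonds break, O10-C2 and C2-C5, and both of them sit on C2, so that carbon leaves with O4 as carbon monoxide. The ring opens into a chain. O10-C8 rises to a double bond, C7-C8 drops to a single bond, C5-C7 rises to a double bond, and C2-O4 rises to a triple bond.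

As drawn, from left to right, this step is a loss of carbon monoxide from a furan-2,3-dione to an alpha-oxoketene.

What does it cost to reach the saddle point of this step? What is the energy of the whole step? And how far do those two numbers differ from one level to another?

The saddle point and the minima on both sides were optimised at B3LYP-D3(BJ)/def2-SVP, and the other levels are single points on those geometries. The level is B3LYP-D3(BJ)/def2-SVP in the gas phase and the energies are given in electronic energy, unless something else is named; a barrier is counted from the reactant at its lowest located minimum. Getting from the ring to the saddle point takes a barrier of 22.0 kcal/mol above the reactant at its lowest located minimum, in electronic energy at B3LYP-D3(BJ)/def2-SVP in the gas phase. The whole step comes with a reaction energy between the separate, relaxed molecules of the two sides, in electronic energy at B3LYP-D3(BJ)/def2-SVP in the gas phase that comes to 15.9 kcal/mol.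

Next comes the level that leaves out the dispersion term. Here the step has a barrier of 22.2 kcal/mol above the reactant at its lowest located minimum, in electronic energy at B3LYP/def2-SVP//B3LYP-D3(BJ)/def2-SVP in the gas phase. At B3LYP-D3(BJ)/def2-SVP, in electronic energy, the D3(BJ) dispersion term moves the barrier, counted from the reactant at its lowest located minimum, by 0.2 kcal/mol, which counts as about the same. The whole step here carries a reaction energy between the separate, relaxed molecules of the two sides, in electronic energy at B3LYP/def2-SVP//B3LYP-D3(BJ)/def2-SVP in the gas phase that comes to 12.9 kcal/mol.

The last level changes both the functional and the basis set. Reaching the saddle point there takes a barrier of 23.4 kcal/mol above the reactant at its lowest located minimum, in electronic energy at ωB97X-D/def2-TZVP//B3LYP-D3(BJ)/def2-SVP in the gas phase. With B3LYP-D3(BJ)/def2-SVP as the reference, ωB97X-D/def2-TZVP//B3LYP-D3(BJ)/def2-SVP gives a barrier, counted from the reactant at its lowest located minimum, that is 1.4 kcal/mol higher, in electronic energy in the gas phase. The whole step there carries a reaction energy between the separate, relaxed molecules of the two sides, in electronic energy at ωB97X-D/def2-TZVP//B3LYP-D3(BJ)/def2-SVP in the gas phase that comes to 11.6 kcal/mol.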